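The bonds that have to be made and changed carry the atom labels of the reaction as drawn: `Fc1cc(F)cc([C:1]#[N+:5][N-:2][C:6](c2ccccc2)=[O:4])c1>>Fc1cc(F)cc(-[c:1]2[o:4][c:6](-c3ccccc3)[n:2][n:5]2)c1`. The step drawn here, read from left to right, is a ring closure of an N-acyl nitrile imine to a 1,3,4-oxadiazole. One bond forms, C1-O4, and no bond breaks outright; the other three changes are changes of bond order between atoms that stay joined. The reactant `[O:4]=[C:6]([N-:2][N+:5]#[C:1]c1cc(F)cc(F)c1)c1ccccc1` is an open chain of five reacting atoms, linked in the sequence C1, N5, N2, C6, O4. It is neutral overall, with a formal positive charge on N5 and a formal negative charge on N2. C1 is the carbon end of a triple bond to N5 and carries no hydrogen; its other substituent is an aryl ring with two fluorine atoms, both meta to the point of attachment. At the other end of the chain, C6 is a carbonyl carbon, double-bonded to O4 and single-bonded to N2, and it bears an unsubstituted phenyl ring. O4 is a terminal oxygen, and joining it to C1 closes the chain into a ring. With C1-O4 as the new bond, C6-O4 drops to a single bond and N2-C6 rises to a double bond. C1-N5 drops from a triple to a double bond in the product ring drawn with alternating bonds. New in `Fc1cc(F)cc(-[c:1]2[n:5][n:2][c:6](-c3ccccc3)[o:4]2)c1` is a five-membered ring that holds one oxygen and two adjacent nitrogen atoms and has no formal charges; C1 now bears the difluorophenyl group and C6 the phenyl group, each carbon standing between O4 and a ring nitrogen.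

Electronic energies in the gas phase, barriers from the reactant at its lowest located minimum; both levels on geometries from B3LYP-D3(BJ)/def2-SVP. Between B3LYP-D3(BJ)/def2-SVP and ωB97M-V/def2-TZVP this step's barrier moves by -1.4 kcal/mol: from 6.3 kcal/mol to 4.9 kcal/mol. In its class, 44 steps computed alike, the same change comes to -1.4 kcal/mol in the median and to between -2.2 kcal/mol and -1.3 kcal/mol in eight of ten: this step lies inside that span. For a next step of this class computed alike: add the class's median to the barrier at B3LYP-D3(BJ)/def2-SVP and allow for 0.8 kcal/mol: so near the sum came to the barrier at ωB97M-V/def2-TZVP in eight of ten or more of these steps. Tried on this step: 4.9 kcal/mol expected, 4.9 kcal/mol found at ωB97M-V/def2-TZVP: off by 0.0 kcal/mol, inside the allowance.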